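Two bonds have to break in `COC(=O)[C:1]1=[CH:9][C@H:5]2[C@@H]([Se]C)C[C@@H:2]1[O:3][C:7]2=O>>COC(=O)[C:1]1=[CH:2]C[C@H]([Se]C)[CH:5]=[CH:9]1.O=[C:7]=[O:3]`: C5-C7 and C2-O3. No bond forms between atoms that stand apart in the reactant.

The step drawn here, read from left to right, is a retro-Diels-Alder loss of carbon dioxide from the bicyclic adduct of a 2-pyrone and an alkene.

What do the structures ask of the atoms around these two bonds? The reactant holds a six-membered carbon ring. A bridge of O3 and C7 spans it, running from C2 to C5. C7 is a carbonyl carbon, and it is tied to the ring through C5-C7 alone, while O3 is tied to the ring through C2-O3 alone. The bridge leaves as carbon dioxide, in which O3-C7 rises to a double bond. Inside the ring, C9-C1 drops to a single bond. C1-C2 rises to a double bond, and so does C5-C9. The ester group stays on C1, and the methylselenyl group stays on its ring carbon.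

The drawing settles the atoms and leaves the energies open. How high is the saddle point between these two ends? How far does that height move from one kind of energy to the next? And where does the path end, measured from its start?

Before any number comes the frame: the level is ωB97M-V/def2-TZVP//B3LYP-D3(BJ)/def2-SVP in the gas phase and the energies are given in electronic energy, unless something else is named; a barrier is counted from the reactant at its lowest located minimum. The bare climb to the saddle point comes to a barrier of 37.6 kcal/mol in electronic energy above the reactant at its lowest located minimum at ωB97M-V/def2-TZVP//B3LYP-D3(BJ)/def2-SVP in the gas phase.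

What does the zero-point term do to that figure? The saddle point now stands at a barrier of 35.1 kcal/mol in electronic energy with zero-point energy above the reactant at its lowest located minimum at ωB97M-V/def2-TZVP//B3LYP-D3(BJ)/def2-SVP in the gas phase. The shift can also be read on its own. Going from electronic energy to electronic energy with zero-point energy at B3LYP-D3(BJ)/def2-SVP in the gas phase lowers the barrier, counted from the reactant at its lowest located minimum, by 2.5 kcal/mol.

Where does enthalpy place it? The next kind of energy brings a barrier of 35.3 kcal/mol in enthalpy above the reactant at its lowest located minimum at ωB97M-V/def2-TZVP//B3LYP-D3(BJ)/def2-SVP in the gas phase.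

Free energy comes next, with every mode treated as harmonic. The saddle point has a barrier of 35.3 kcal/mol in free energy (harmonic, 1 atm) above the reactant at its lowest located minimum at ωB97M-V/def2-TZVP//B3LYP-D3(BJ)/def2-SVP in the gas phase. Going from electronic energy to free energy (harmonic, 1 atm) at B3LYP-D3(BJ)/def2-SVP in the gas phase lowers the barrier, counted from the reactant at its lowest located minimum, by 2.3 kcal/mol.

How much hangs on the treatment of the low modes? Grimme's treatment gives a barrier of 35.1 kcal/mol in free energy (low modes after Grimme, 1 atm) above the reactant at its lowest located minimum at ωB97M-V/def2-TZVP//B3LYP-D3(BJ)/def2-SVP in the gas phase. Going from electronic energy to free energy (low modes after Grimme, 1 atm) at B3LYP-D3(BJ)/def2-SVP in the gas phase lowers the barrier, counted from the reactant at its lowest located minimum, by 2.5 kcal/mol.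

One choice remains. For a dissolved species, the standard state of the free energy is the fixed reference concentration at which that species is taken to be present. How much hangs on that reference here? The harmonic treatment now gives a barrier of 35.3 kcal/mol in free energy (harmonic, 1 M) above the reactant at its lowest located minimum at ωB97M-V/def2-TZVP//B3LYP-D3(BJ)/def2-SVP in the gas phase. The low-mode treatment gives a barrier of 35.1 kcal/mol in free energy (low modes after Grimme, 1 M) above the reactant at its lowest located minimum at ωB97M-V/def2-TZVP//B3LYP-D3(BJ)/def2-SVP in the gas phase.

Where does the step lead?

The geometry level shows a reaction energy of -11.9 kcal/mol in electronic energy between the minima at the two ends of the path at B3LYP-D3(BJ)/def2-SVP in the gas phase.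

The step has a reaction energy of -8.4 kcal/mol in electronic energy between the minima at the two ends of the path at ωB97M-V/def2-TZVP//B3LYP-D3(BJ)/def2-SVP in the gas phase.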